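`O=C[C:5]1=[CH:8][CH:1]=[CH:9][CH2:6][S:3]1>>O=C[C:5](/[CH:8]=[CH:1]\[CH:9]=[CH2:6])=[S:3]`

`COC(=O)[C:5]1=[CH:8][CH:1]=[CH:9][CH2:6][S:3]1>>COC(=O)[C:5](/[CH:8]=[CH:1]\[CH:9]=[CH2:6])=[S:3]`

As drawn, from left to right, either reaction is a six-electron ring opening of a 2H-thiopyran, in which the bond from sulfur to the saturated ring carbon breaks, to an open-chain thiocarbonyl compound with a cis middle double bond.

Both reactions start from a six-membered ring of five carbon atoms and one sulfur atom. Around the ring the sequence is S3, C5, C8, C1, C9, C6 and back to S3. C5 and C8 share a ring double bond, as do C1 and C9, and C6 is the saturated methylene carbon bonded to sulfur. The one bond drawn as breaking is S3-C6, and no new bond forms between atoms that were apart. In the same step S3-C5, C1-C8 and C6-C9 rise to double bonds, and C8-C5 and C9-C1 drop to single bonds. The two reactions differ in one group, and it stands on C5. In the formyl member C5 carries an aldehyde group, in the methoxycarbonyl member a methyl ester group, each joined to C5 through its carbonyl carbon. C5 is itself an atom of the reacting chain, next to S3 at the breaking bond. In each product C5 is the thiocarbonyl carbon and still carries its group, and the chain through C8, C1 and C9 is a diene that ends in a methylene carbon at C6.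

Each structure is optimised at B3LYP-D3(BJ)/def2-SVP, and the harmonic frequencies are computed on it at the same level; no lower barrier is named where the two lie within 1.0 kcal/mol; the level B3LYP-D3(BJ)/def2-SVP and the gas phase hold for every barrier here; a barrier means, for both members, the height above the reactant at its lowest located minimum; the free energies are for 298.15 K, each molecule taken as an ideal gas at 1 atm. In electronic energy the calculation gives 25.9 kcal/mol for the formyl member and 28.5 kcal/mol for the methoxycarbonyl member, a gap of 2.6 kcal/mol with the formyl member as the lower. The formyl member comes to a barrier of 24.3 kcal/mol in free energy, the methoxycarbonyl member to one of 26.8 kcal/mol; between the two lies a gap of 2.5 kcal/mol, the formyl member being the lower. The barriers move by -1.6 kcal/mol for the formyl member and by -1.7 kcal/mol for the methoxycarbonyl member between electronic energy and free energy: the gap (the methoxycarbonyl member's barrier less the formyl member's) goes from +2.6 kcal/mol to +2.5 kcal/mol and so moves by 0.1 kcal/mol. For the 263 pairs counted in this class, which 242 reactions make up, a barrier's move has a median size of 1.6 kcal/mol, a gap's move one of 0.2 kcal/mol, and eight of ten gaps move by no more than 0.7 kcal/mol; counted over the 160 pairs whose gap is called in electronic energy: the same order in free energy in 150, the other order in none, too close to call in 10; the count holds this pair too. For a further pair of this class, the gap in free energy is usually found within 0.7 kcal/mol of the gap in electronic energy; a single barrier is another matter: its median move, 1.6 kcal/mol, is at least twice the gap's, 0.2 kcal/mol; these numbers are on the change of the kind of energy alone, not on how true the harmonic treatment is. The gap of this pair moves by 0.1 kcal/mol, which lies within the 0.7 kcal/mol of eight in ten; the pair's order holds: the formyl member has the lower barrier in electronic energy and in free energy.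

How often such an estimate holds was counted on some computed cases of the class; for further cases it may hold less often.

B3LYP-D3(BJ)/def2-SVP puts the electronic barriers too low: on the same geometries ωB97M-V/def2-TZVP gives 33.3 kcal/mol for the formyl member and 35.8 kcal/mol for the methoxycarbonyl member.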